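`COC(=O)[C:1]1=[C:4](C(F)(F)F)[N:8](C)[C:6](=[O:9])[C:7]1=O>>COC(=O)[C:1](/[C:4](C(F)(F)F)=[N:8]/C)=[C:7]=O.[C-:6]#[O+:9]`

`COC(=O)[C:1]1=[C:4](C2CCC2)[N:8](C)[C:6](=[O:9])[C:7]1=[O:5]>>COC(=O)[C:1](/[C:4](C1CCC1)=[N:8]/C)=[C:7]=[O:5].[C-:6]#[O+:9]`

Each of the two reactions drawn here, read from left to right, is a loss of carbon monoxide from a pyrrole-2,3-dione to an imidoylketene.

Same in both: the ring skeleton and everything that happens to it. The reactant of the trifluoromethyl member and that of the cyclobutyl member each hold a five-membered ring of four carbons and one nitrogen, with a methyl group on the nitrogen, two neighbouring ring carbonyl groups and a methyl ester on the ring carbon beside them. In labels: C1 carries the ester and is double-bonded to C4; N8 carries the methyl and is joined to C4 and C6; C6 carries O9; C7 carries the other carbonyl oxygen and links C6 to C1. Two bonds break, N8-C6 and C6-C7, and the ring opens. C6 leaves with O9 as carbon monoxide, and C6-O9 becomes its triple bond. In the open product N8-C4 rises to a double bond, C1-C4 drops to a single bond and C7-C1 rises to a double bond. That product is a ketene at C7, with C1 bearing the ester and an imine carbon, C4. The one group that differs stands on C4: a trifluoromethyl group in the trifluoromethyl member, a cyclobutyl ring in the cyclobutyl member. C4 is bonded to N8, one end of a breaking bond, and is an end of neither breaking bond itself.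

For either member a barrier is the height above the reactant at its lowest located minimum; one set of geometries, from the gas phase, serves both media; a gap is called only where it is larger than 1.0 kcal/mol; all barriers here are electronic energies from one level, B3LYP-D3(BJ)/def2-SVP. In the gas phase the calculation gives 43.3 kcal/mol for the trifluoromethyl member and 47.5 kcal/mol for the cyclobutyl member; the trifluoromethyl member's is the lower by 4.2 kcal/mol. For the trifluoromethyl member the barrier in a conductor-like polarizable continuum model of toluene is 45.3 kcal/mol, for the cyclobutyl member it is 50.6 kcal/mol; the gap is 5.3 kcal/mol, and the lower barrier is the trifluoromethyl member's. With the change of medium the trifluoromethyl member's barrier moves by +2.0 kcal/mol and the cyclobutyl member's by +3.1 kcal/mol; with its sign, as the cyclobutyl member's barrier less the trifluoromethyl member's, the gap reads +4.2 kcal/mol and then +5.3 kcal/mol: a move of 1.1 kcal/mol. Taking the counted pairs of the class together, 252 pairs of 158 reactions, by size, the median move is 2.8 kcal/mol for a barrier and 0.3 kcal/mol for a gap, and eight gaps of ten move by 0.7 kcal/mol or less; the order that is called in the gas phase, in 186 pairs, stands in the conductor-like model of toluene in 181, is turned round in none and is too close to call in 5; this pair is one of those counted. When a further pair of the class is taken up, take the gap in the gas phase as the estimate of the gap in the conductor-like model of toluene, usually to within 0.7 kcal/mol; a single barrier is another matter: its median move, 2.8 kcal/mol, is at least twice the gap's, 0.3 kcal/mol; these numbers are on the change of medium alone, not on how true the continuum model is. For this pair the gap's move is 1.1 kcal/mol: beyond the 0.7 kcal/mol that covers eight cases of ten; the pair's order holds: the trifluoromethyl member has the lower barrier in the gas phase and in the conductor-like model of toluene.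

How often such an estimate holds was counted on some computed cases of the class; for further cases it may hold less often.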